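What exactly comes apart in this ring when it gives up sulfur dioxide, and what sits at the atoms involved?

Let us start from the reaction as drawn: `COC(=O)O[C:9]1=[CH:3][CH:4]=[CH:7][CH2:6][S:8](=O)(=O)[CH2:2]1>>COC(=O)O[C:9](/[CH:3]=[CH:4]\[CH:7]=[CH2:6])=[CH2:2].O=[S:8]=O`.

As drawn, from left to right, this step is a cheletropic loss of sulfur dioxide from a 2,7-dihydrothiepine 1,1-dioxide to a hexa-1,3,5-triene whose middle double bond is cis along the chain.

Look first at the sulfur. S8 bears two oxygens and stands in a seven-membered ring between two methylene carbons, C2 and C6. C2 is bonded to C9, and C9 carries the methyl carbonate group through its oxygen. C6 is bonded to C7. C3, C4 and C7 each carry one hydrogen, and of the ring carbons, C9 alone carries a group other than hydrogen. In the ring as drawn, C9 is double-bonded to C3, C3 is single-bonded to C4, and C4 is double-bonded to C7.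

The C6-S8 and C2-S8 bonds break, and S8 departs with its two oxygens as sulfur dioxide. The C9-C2, C4-C3 and C6-C7 bonds each rise to a double bond. The C3-C9 and C7-C4 bonds each drop to a single bond. C2 and C6 become the two terminal methylene carbons of the open chain.

Barriers are told in electronic energy, at B3LYP-D3(BJ)/def2-SVP; the zero of every barrier is the reactant at its lowest located minimum; the geometries are those optimised in the gas phase, and a solvent model enters by single-point energies on them.

This step's barrier stands at 18.6 kcal/mol in the gas phase and at 19.0 kcal/mol in a conductor-like polarizable continuum model of toluene, and the shift is +0.4 kcal/mol.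

With 137 steps of this class counted, the median shift of the barrier is +0.6 kcal/mol; eight of ten lie between +0.1 kcal/mol and +0.8 kcal/mol; this step is one of the counted; it lies within that span.

As for a further step of this class, to get the barrier in the conductor-like model of toluene, add 0.6 kcal/mol to the one in the gas phase, plus or minus 0.5 kcal/mol, the span's greatest distance from the median; such a margin leaves the continuum model's own error aside; the margin of this class is larger than half of its median shift (0.5 kcal/mol against 0.6 kcal/mol): in eight of ten counted steps the barrier shifts the same way, by +0.1 kcal/mol at one end and +0.8 kcal/mol at the other.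

Taking this step as the case, 18.6 kcal/mol plus 0.6 kcal/mol is 19.2 kcal/mol; computed in the conductor-like model of toluene, the barrier is 19.0 kcal/mol; the gap, 0.2 kcal/mol, lies inside the margin; with nothing added the gap would be 0.4 kcal/mol. On the same geometries the more reliable ωB97M-V/def2-TZVP gives this step a gas-phase barrier of 34.8 kcal/mol.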